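`[CH3:6][OH:3].C[C:1](C)=[N:8]c1ccncc1`

The bonds that have to be made are H6-C1 and H3-N8, and those that have to be broken are H6-C6 and O3-H3, in the reaction as drawn: `[CH3:6][OH:3].C[C:1](C)=[N:8]c1ccncc1>>[CH2:6]=[O:3].C[CH:1](C)[NH:8]c1ccncc1`. As drawn, from left to right, this step is an uncatalysed transfer of two hydrogens from an alcohol to an imine.

The alcohol is methanol, `[CH3:6][OH:3]`: C6 bears three hydrogens, H6 among them, and is singly bonded to O3, which bears H3. The imine is `C[C:1](C)=[N:8]c1ccncc1`. Its carbon, C1, carries two methyl groups and no hydrogen, and a double bond joins it to N8. N8 has no hydrogen either; its remaining bond goes to a pyridine ring, a six-membered ring with one ring nitrogen, attached at the ring carbon opposite that nitrogen. Neither molecule bears a formal charge.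

Each of the two hydrogens changes its partner. H6 passes from carbon to carbon: the H6-C6 bond breaks and the H6-C1 bond forms. H3 passes from oxygen to nitrogen: the O3-H3 bond breaks and the H3-N8 bond forms. The two atoms that give up a hydrogen are bonded to each other, and so are the two atoms that receive one. Within each pair the bond order changes: C6-O3 rises to a double bond, and C1-N8 drops to a single bond. The pyridine ring and the methyl groups on C1 hold none of the changing bonds.

The products are formaldehyde, `[CH2:6]=[O:3]`, and the secondary amine `C[CH:1](C)[NH:8]c1ccncc1`, in which C1 now bears the former H6 and N8 now bears the former H3.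

Counted from the separated molecules: electronic energies, gas phase, geometries from B3LYP-D3(BJ)/def2-SVP throughout. This step's barrier reads 19.8 kcal/mol at B3LYP-D3(BJ)/def2-SVP and 26.5 kcal/mol at B3LYP-D3(BJ)/def2-TZVP, a move by +6.7 kcal/mol. That move has a median of +5.8 kcal/mol in its class (76 steps computed alike) and runs from +5.0 kcal/mol to +6.8 kcal/mol in eight of ten: this step lies inside that span. For a next step of this class computed alike: add the class's median to the barrier at B3LYP-D3(BJ)/def2-SVP and allow for 1.0 kcal/mol: in eight of ten or more of these steps the sum lay that near the barrier at B3LYP-D3(BJ)/def2-TZVP. This step's own sum, 25.6 kcal/mol, misses its barrier at B3LYP-D3(BJ)/def2-TZVP by 0.9 kcal/mol: within the allowance; taken as it is, the barrier at B3LYP-D3(BJ)/def2-SVP misses that at B3LYP-D3(BJ)/def2-TZVP by 6.7 kcal/mol; this step is itself among the 76 steps counted.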